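Question: how does the ring between `N#C[C:4]#[N+:1][O-:6]` and `[CH2:3]=[C:8](NC(C)=O)C(=O)OC` close, how high is the climb, and what does the saddle point look like?

The forecaster thought at once of a cycloaddition in which both new bonds would be made in one kinetic step. It reasoned that the cyano group on C4 should make that carbon an electrophile. The forecaster argued that the acetamido nitrogen would push electron density onto the methylene carbon C3, while the ester was thought to pull density from C8. The forecaster concluded that C4 and C3 should be the natural pair, so that their bond would be partly made at the saddle point. The oxygen end was expected to reach toward a carbon that carries both the ester and the amide, and that contact should stay much longer. The forecaster judged the partners to be electronically suited to each other and the methylene end to be open, so it expected an easy climb from the complex. The forecaster pictured a saddle point that would look like the reactants.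

Now the structures and the calculation. For naming, partner A is `N#C[C:4]#[N+:1][O-:6]`, which bears N1, C4 and O6, and partner B is `[CH2:3]=[C:8](NC(C)=O)C(=O)OC`, which bears C3 and C8. As drawn, C4-C3 forms and O6-C8 forms, which closes a ring of five atoms made of C4, N1, O6, C8 and C3. The triple bond C4-N1 drops to a double bond, and the double bond C3-C8 drops to a single bond. In the drawn product the ester and the acetamido group both remain on C8, and the cyano group remains on C4.

What is the spacing of the two ends of the ring at the saddle point? The optimised structure has C4-C3 at 2.20 Å at the transition state. On this carbon-carbon contact, the forecast of 2.15 Å for C4-C3 is 0.05 Å shorter than the calculated value and counts as a hit. At the oxygen end the same structure shows O6-C8 at 2.65 Å. The forecast of 2.50 Å for O6-C8 is 0.15 Å shorter than the calculated value and counts as a hit. For scale, the finished ring has C4-C3 at 1.51 Å at the product end of the path and O6-C8 at 1.48 Å.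

How far have the bonds changed? A word on terms: by bond order is meant the Wiberg bond order in the IAO basis, by charge the IAO charge, at B3LYP-D3(BJ)/def2-SVP. The two new contacts carry a bond order of 0.28 for C4-C3 at the transition state and a bond order of 0.10 for O6-C8. Within the partners, the calculation finds a bond order of 2.00 for C4-N1 and a bond order of 1.55 for C3-C8. Counted as progress, on average the two forming bonds stand at 20% of their change in bond order. Regarding the position of the saddle point along the path, the blind forecast that the transition state would be early holds: this is an early transition state.

Which way does charge move between the molecules? In the computed orbitals, the gap from the HOMO of partner B to the LUMO of partner A at B3LYP-D3(BJ)/def2-SVP, 4.3 eV, is smaller than the gap from the HOMO of partner A to the LUMO of partner B at B3LYP-D3(BJ)/def2-SVP, 7.0 eV. At the saddle point partner A has taken up 0.10 e of charge at the transition state.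

What does the climb cost? The convention comes first: unless something else is named, an energy here is an electronic energy at ωB97M-V/def2-TZVP on geometries from B3LYP-D3(BJ)/def2-SVP in the gas phase, and a barrier is counted from the complex of the two partners. Splitting the climb into parts is possible from the free molecules, where the 15.7 kcal/mol of electronic energy to distort partner A, the 2.9 kcal/mol of electronic energy to distort partner B and the electronic interaction energy of -14.6 kcal/mol between them add up to the barrier of 4.0 kcal/mol in electronic energy above the separated molecules at B3LYP-D3(BJ)/def2-SVP in the gas phase. The ring closure ends with a reaction energy of -44.6 kcal/mol in electronic energy between the minima at the two ends of the path at ωB97M-V/def2-TZVP//B3LYP-D3(BJ)/def2-SVP in the gas phase. From the complex, the computed path passes over a barrier in electronic energy above the complex of the two partners at ωB97M-V/def2-TZVP//B3LYP-D3(BJ)/def2-SVP in the gas phase that comes to 14.1 kcal/mol. Set against that value, the blind forecast of 11.0 kcal/mol for the barrier in electronic energy above the complex of the two partners at ωB97M-V/def2-TZVP//B3LYP-D3(BJ)/def2-SVP in the gas phase lies 3.1 kcal/mol under the calculated value.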